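Picture what the forecaster had on the desk: two drawn molecules, the two products, the list of bonds that change, and the method that was going to be used. What was missing? Every number: no geometry, no energy, no bond order. Here is the reaction as drawn: `C[CH:7]=O.O=[NH+:1][O-]>>C[C:7](=O)[N+:1](=O)[O-].[H][H]`. To fix the names, partner A is `C[CH:7]=O`, which bears H7 and C7, and partner B is `O=[NH+:1][O-]`, which bears N1 and H1. Read the labels with me. C7 is the carbonyl carbon; it carries a methyl group, the doubly bonded oxygen and H7. N1 carries a positive formal charge, two oxygen atoms and H1. C7-H7 breaks and N1-H1 breaks, H7-H1 forms and C7-N1 forms. Four reacting atoms, joined in a ring of four atoms at the transition state.

How did the reasoning go from there? The forecaster pictured a square exchange of two sigma bonds for two others, and it reasoned that the passing hydrogens would get scant help from orbital overlap. Such an arrangement should be poorly stabilised, so the climb was expected to be steep in any case. The forecaster judged H1 to be protic and H7 only mildly hydridic, so the polarity match was expected to point the right way but weakly. The forecaster thought the new acyl-nitro link would be a weak bond, so the product side was expected to pay back too small an amount to ease the climb. For the geometry, the two hydrogens should already sit close at the top, with their separation still stretched beyond that of the free hydrogen molecule. The bond from nitrogen to hydrogen was expected to be elongated to something like a midway stage of breaking. With making and breaking assumed to be in rough balance, the forecaster concluded that the saddle point would be central.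

Now the optimised saddle point, beginning with the two hydrogens. In the calculation you meet H7-H1 at 0.92 Å at the transition state, to be set beside H7-H1 at 0.76 Å at the product end of the path. On that distance, the blind forecast of 1.00 Å for H7-H1 at the transition state was 0.08 Å too long, which counts as a hit. What about the bond that nitrogen gives up? It starts with N1-H1 at 1.06 Å at the reactant end of the path, and the saddle point has N1-H1 at 1.61 Å at the transition state. The forecast of 1.40 Å for N1-H1 was 0.21 Å too short. The other two bonds complete the ring: the computed structure has C7-H7 at 1.57 Å and C7-N1 at 2.27 Å. Which motion carries the system over the top? The vibrational analysis gives a single imaginary frequency of 1291i cm-1; of the stretching of the four forming and breaking bonds in the imaginary mode, N1-H1 makes up 45%, and of the stretching of the four forming and breaking bonds in the imaginary mode, C7-H7 makes up 36%.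

How far has each bond come? One convention before you look: by bond order is meant the Wiberg bond order in the IAO basis, by charge the IAO charge, at B3LYP-D3(BJ)/def2-SVP. On the breaking side, N1-H1 has covered 76% of the way to its product bond order at the transition state, and C7-H7 has covered 68% of the way to its product bond order. On the forming side, H7-H1 has covered 45% of the way to its product bond order, and C7-N1 has covered 23% of the way to its product bond order. So breaking runs ahead of making, where the forecaster had assumed a rough balance. Averaged over the ring, the four forming and breaking bonds have made 53% of their change in bond order on average. As to where that places the top of the path, the blind forecast that the transition state would be central holds: the saddle point is central.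

That leaves the height. You need the bookkeeping here: barriers are counted from the separated molecules; unless something else is named they are given in electronic energy, in the gas phase, at ωB97M-V/def2-TZVP//B3LYP-D3(BJ)/def2-SVP. What does it cost to bend each molecule into shape? The 37.5 kcal/mol of electronic energy to distort partner A, the 45.6 kcal/mol of electronic energy to distort partner B and the electronic interaction energy of -25.3 kcal/mol between them add up to the barrier of 57.8 kcal/mol in electronic energy above the separated molecules at B3LYP-D3(BJ)/def2-SVP in the gas phase. On the same geometries, a second functional returns a barrier of 65.2 kcal/mol in electronic energy above the separated molecules at M06-2X/def2-TZVP//B3LYP-D3(BJ)/def2-SVP in the gas phase. The reference method yields a barrier of 65.0 kcal/mol in electronic energy above the separated molecules at ωB97M-V/def2-TZVP//B3LYP-D3(BJ)/def2-SVP in the gas phase. Against this last value, the blind forecast of 62.0 kcal/mol for the barrier in electronic energy above the separated molecules at ωB97M-V/def2-TZVP//B3LYP-D3(BJ)/def2-SVP in the gas phase was 3.0 kcal/mol too low.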